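`COC[C@H:8]([CH:1]=[CH2:5])[O:6][C:9](N(C)C)=[CH2:7]>>COC/[CH:8]=[CH:1]\[CH2:5][CH2:7][C:9](N(C)C)=[O:6]`

Drawn on the left is an allyl vinyl ether: a secondary carbon bears a vinyl group, a methoxymethyl group and an oxygen, and that oxygen is joined to an alkene carbon with a dimethylamino group. On the right stands an unsaturated dimethylamide. C7-C5 forms and O6-C8 breaks. Which has come furthest at the transition state, the new bond between the two terminal methylene carbons or the bond from the ether oxygen to the secondary allylic carbon?

The Wiberg bond orders (IAO basis, at B3LYP-D3(BJ)/def2-SVP) of the bonds that change, each at the reactant end of the path, at the transition state and at the product end: C7-C5 0.00, 0.27, 0.98; O6-C8 0.92, 0.43, 0.00; C9-O6 1.00, 1.28, 1.68; C8-C1 1.00, 1.32, 1.92; C7-C9 1.76, 1.43, 0.97; C1-C5 1.97, 1.59, 1.02.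

O6-C8 joins the ether oxygen to the carbon that bears the methoxymethyl group, and C7-C5 links the methylene end of the aminoalkene to the methylene end of the vinyl group. In the calculation, among the bonds that form or break the one furthest along at the transition state is O6-C8, which breaks, at 54% of its change in bond order; the one least far along is C7-C5, which forms, at 27%.

A synchronicity of 1 would mean that the bonds that form or break (C7-C5 and O6-C8) have all gone through the same share of their change in bond order at the transition state; it is 0.67, and the bonds that only change their order are not counted in it.

The reacting atoms form a ring of six atoms at the transition state, in a boat shape.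

The IAO charges on the labelled atoms, at B3LYP-D3(BJ)/def2-SVP, in e, again at the reactant end of the path, the transition state and the product end: C7 -0.42, -0.40, -0.28; C9 0.29, 0.34, 0.41; O6 -0.37, -0.48, -0.50; C8 0.08, 0.01, -0.15; C1 -0.15, -0.20, -0.14; C5 -0.28, -0.23, -0.24.

O6 is the ether oxygen of the left-hand drawing and the carbonyl oxygen of the amide group on the right; its neighbours are C8 and C9. The computed charges show that among the labelled atoms O6 has become more negative by 0.11 e on the way to the transition state, more than any other.

About half of the shift in charge on the labelled atoms is done by the transition state.

The Wiberg orders of an atom's own changing bonds, summed at the reactant end of the path, then at the transition state, then at the product end: O6 (O6-C8 and C9-O6): 1.92, 1.71, 1.68, with a value at the transition state that is neither its lowest nor its highest by as much as 0.10.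

For this step, in which the ether oxygen becomes the amide oxygen, the calculation finds a 30.1 kcal/mol barrier in electronic energy above the reactant at its lowest located minimum at ωB97M-V/def2-TZVP//B3LYP-D3(BJ)/def2-SVP in the gas phase.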